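Four paths lead from `C/C=C/C=C/OC` and `C=CC#N` to a six-membered ring; how do they differ, and how high is each barrier?

Start with what the drawing tells you. In the diene `CO/[CH:3]=[CH:6]/[CH:9]=[CH:8]/C` a methoxy group sits on C3 and a methyl group on C8, and C6 and C9 lie between these two ends. In the dienophile `N#C[CH:1]=[CH2:2]` the cyano group sits on C1, while C2 is a bare methylene end.

Every path forms two new bonds, each from an end of the diene to a carbon of the dienophile. In every path C9-C6 rises to a double bond, while C8-C9, C6-C3 and the bond between C1 and C2 each drop to a single bond. At the transition state the reacting atoms form a ring of six atoms.

Now the fork. There are two ways to pair the ends. Paths 3 and 4 form C8-C1 and C3-C2, and these bonds put the methyl and cyano groups on neighbouring ring carbons. Paths 1 and 2 form C8-C2 and C3-C1, and these bonds put the methoxy and cyano groups on neighbouring ring carbons. Each pairing comes in two shapes: path 4 and path 2 are exo, path 3 and path 1 are endo.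

What would you guess from the structures alone? The forecaster reasoned that the methoxy group on C3 would push electron density through the diene and make C8 its most nucleophilic end. The forecaster expected that the cyano group would make C2 the most electrophilic end of the dienophile. The forecaster argued that paths 1 and 2 would match these two ends and should have the lower barriers. Paths 3 and 4 should suffer a mismatch and should lie above that pair in either shape. The forecaster judged that the endo form of each pair should have a small advantage. The forecaster expected that the barriers would rise in the order path 1, path 2, path 3, path 4.

What follows is electronic energy at ωB97M-V/def2-TZVP on geometries from B3LYP-D3(BJ)/def2-SVP in the gas phase wherever nothing else is named, with each barrier counted from the separated molecules. On the ranking of the four paths, the blind forecast that the barriers would rise in the order path 1, path 2, path 3 and path 4 holds as far as the calculation tells them apart: in rising order of the barrier in electronic energy above the separated molecules at ωB97M-V/def2-TZVP//B3LYP-D3(BJ)/def2-SVP in the gas phase: path 1, 17.0 kcal/mol, and path 2, 17.1 kcal/mol, about the same; path 3, 19.2 kcal/mol, and path 4, 19.5 kcal/mol, about the same.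

Now follow each path to its transition state. Progress along each path is given as a share of the change, and the bond orders are of Wiberg's kind, in the IAO basis, at B3LYP-D3(BJ)/def2-SVP. Path 4 is exo, and the optimised structure has 2.31 Å for C8-C1 and 2.11 Å for C3-C2 at the transition state of path 4. On average the two forming bonds stand at 38% of their change in bond order. Path 2 is exo with the other pairing, and its saddle point has 2.03 Å for C8-C2 and 2.56 Å for C3-C1 at the transition state of path 2. On average the two forming bonds stand at 35% of their change in bond order. Path 3 is endo with the pairing of path 4, and its structure shows 2.29 Å for C8-C1 and 2.14 Å for C3-C2 at the transition state of path 3. On average the two forming bonds stand at 37% of their change in bond order. Path 1 is endo with the pairing of path 2, and it comes to 2.03 Å for C8-C2 and 2.49 Å for C3-C1 at the transition state of path 1. On average the two forming bonds stand at 37% of their change in bond order.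

Now set the barriers side by side. In the calculation, the barrier in electronic energy above the separated molecules at ωB97M-V/def2-TZVP//B3LYP-D3(BJ)/def2-SVP in the gas phase of path 2 and that of path 1 lie 0.1 kcal/mol apart, which counts as about the same. Path 1 and path 2 lie too close to name a winner. Across the two pairings, the barrier in electronic energy above the separated molecules at ωB97M-V/def2-TZVP//B3LYP-D3(BJ)/def2-SVP in the gas phase of path 1 lies 2.2 kcal/mol below that of path 3. Also across the two pairings, the barrier in electronic energy above the separated molecules at ωB97M-V/def2-TZVP//B3LYP-D3(BJ)/def2-SVP in the gas phase of path 4 lies 2.5 kcal/mol above that of path 1. The series has a range of 2.5 kcal/mol between the lowest and the highest value of the barrier in electronic energy above the separated molecules at ωB97M-V/def2-TZVP//B3LYP-D3(BJ)/def2-SVP in the gas phase in the series.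

Next, how evenly do the two new bonds form? In rising order of the synchronicity at the transition state: path 2, 0.63, and path 1, 0.65, about the same; path 4, 0.87, and path 3, 0.90, about the same. Look closely at the two paths that join C8 to C2. Here C8-C2 is further along than C3-C1 at the transition state of path 1, and at the transition state of path 2, C3-C1 is less advanced than C8-C2. And where do the four saddle points stand along the way? Computed, the transition state is early in all four paths.

Each path has its own ring product. Path 4 ends in `CO[C@H]1C=C[C@@H](C)[C@H](C#N)C1`, with a reaction energy of -43.2 kcal/mol in electronic energy between the separate, relaxed molecules of the two sides at ωB97M-V/def2-TZVP//B3LYP-D3(BJ)/def2-SVP in the gas phase on path 4. Path 2 ends in `CO[C@@H]1C=C[C@H](C)C[C@H]1C#N`, with a reaction energy of -42.4 kcal/mol in electronic energy between the separate, relaxed molecules of the two sides at ωB97M-V/def2-TZVP//B3LYP-D3(BJ)/def2-SVP in the gas phase on path 2. Path 3 ends in `CO[C@@H]1C=C[C@H](C)[C@H](C#N)C1`, with a reaction energy of -41.5 kcal/mol in electronic energy between the separate, relaxed molecules of the two sides at ωB97M-V/def2-TZVP//B3LYP-D3(BJ)/def2-SVP in the gas phase on path 3. Path 1 ends in `CO[C@@H]1C=C[C@H](C)C[C@@H]1C#N`, with a reaction energy of -41.4 kcal/mol in electronic energy between the separate, relaxed molecules of the two sides at ωB97M-V/def2-TZVP//B3LYP-D3(BJ)/def2-SVP in the gas phase on path 1.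

One more set of barriers comes from the method of the geometries. Path 4 has a 13.4 kcal/mol barrier in electronic energy above the separated molecules at B3LYP-D3(BJ)/def2-SVP in the gas phase on path 4. Path 2 has a 10.2 kcal/mol barrier in electronic energy above the separated molecules at B3LYP-D3(BJ)/def2-SVP in the gas phase on path 2. Path 3 has a 13.3 kcal/mol barrier in electronic energy above the separated molecules at B3LYP-D3(BJ)/def2-SVP in the gas phase on path 3. Path 1 has a 10.3 kcal/mol barrier in electronic energy above the separated molecules at B3LYP-D3(BJ)/def2-SVP in the gas phase on path 1.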